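The forecaster's first thought on seeing `C=CC[N:4]=[N+:8]=[N-:2].C/[CH:1]=[CH:5]/OC(F)(F)F>>C=CC[N:4]1[N:8]=[N:2][C@H:1](C)[C@H:5]1OC(F)(F)F` went to the oxygen on the alkene carbon C5. As drawn, from left to right, this step is a 1,3-dipolar cycloaddition of an azide to an alkene. Partner A is `C=CC[N:4]=[N+:8]=[N-:2]`, which bears N2, N4 and N8, and partner B is `C/[CH:1]=[CH:5]/OC(F)(F)F`, which bears C1 and C5.

The drawing settles a few things at once. The three nitrogens of the azide stand in a row, N4, N8 and N2, with the allyl group on N4. C1 and C5 are the two carbons of the alkene double bond. C1 carries the methyl group and C5 carries the trifluoromethoxy group. Two bonds form, N4-C5 and N2-C1, and the product ring holds five atoms: N4, N8, N2, C1 and C5. In that ring, C5-C1 drops to a single bond and N4-N8 drops to a single bond. The allyl double bond stays as drawn on both sides.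

The forecaster reasoned that an oxygen on an alkene should concentrate nucleophilic character on the carbon remote from it, here C1. It thought the three fluorines would weaken that donation but leave its direction unchanged. It mistook N2 for the nucleophilic end of the azide and N4 for the electrophilic end, whereas in an azide the substituted nitrogen is the nucleophilic end and the terminal nitrogen the electrophilic one. The forecaster concluded that N2-C1 should be the shorter of the two forming bonds at the saddle point, and that N4-C5 should be the longer one. It expected a moderate gap between them, since the weakened donor would bias the alkene only mildly.

For the height of the climb, the forecaster reasoned that the azide would have to bend and give up some delocalization, and that the alkene carbons would have to pyramidalize. It thought the fluorinated oxygen group would offer little acceleration, and it judged the allyl group to be electronically neutral. The forecaster concluded that neither partner would bring much help to the climb. It inferred from the long forming bonds that the transition state should be central.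

What does the calculation find at the top of the path? The path has a single stage. The optimised structure has an N4-C5 distance of 2.14 Å at the transition state. The forecast of 2.30 Å for N4-C5 turned out 0.16 Å too long. The bond at the other end of the azide comes out with an N2-C1 distance of 2.13 Å. The forecast of 2.15 Å for N2-C1 turned out 0.02 Å too long, which counts as a hit. N4-C5 at the transition state, 2.14 Å, and N2-C1, 2.13 Å, are about the same. For scale, the finished ring has an N4-C5 distance of 1.43 Å at the product end of the path and an N2-C1 distance of 1.48 Å.

The next question is what it costs to reach that geometry. Energies are given in electronic energy at ωB97M-V/def2-TZVP//B3LYP-D3(BJ)/def2-SVP in the gas phase and a barrier is counted from the separated molecules, unless something else is named. The electronic distortion energy of partner A at B3LYP-D3(BJ)/def2-SVP in the gas phase, 24.0 kcal/mol, is larger than that of partner B, 9.6 kcal/mol. Set against those costs stands an electronic interaction energy of -18.7 kcal/mol between the two distorted partners at the transition state at B3LYP-D3(BJ)/def2-SVP in the gas phase. The climb itself comes in two figures from the calculation. The figure from the geometry's own method is a 14.8 kcal/mol barrier above the separated molecules, in electronic energy at B3LYP-D3(BJ)/def2-SVP in the gas phase. Next stands a 22.1 kcal/mol barrier above the separated molecules, in electronic energy at ωB97M-V/def2-TZVP//B3LYP-D3(BJ)/def2-SVP in the gas phase. The blind forecast of 19.0 kcal/mol for the barrier in electronic energy above the separated molecules at ωB97M-V/def2-TZVP//B3LYP-D3(BJ)/def2-SVP in the gas phase turned out 3.1 kcal/mol too low. For the whole step, from the two partners to the ring, the computed result is a reaction energy that comes to -35.5 kcal/mol between the separate, relaxed molecules of the two sides, in electronic energy at ωB97M-V/def2-TZVP//B3LYP-D3(BJ)/def2-SVP in the gas phase.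

That leaves the look of the transition state, and how far each bond has come there. By bond order is meant the Wiberg bond order in the IAO basis, by charge the IAO charge, at B3LYP-D3(BJ)/def2-SVP. The two new bonds show a bond order of 0.32 for N4-C5 at the transition state and a bond order of 0.37 for N2-C1. The bonds already present in the partners stand at a bond order of 1.42 for N4-N8, a bond order of 1.50 for C5-C1 and a bond order of 2.07 for N8-N2. N4-C5 stands at 31% of its change in bond order, and N2-C1 stands at 37% of its change in bond order. The two forming bonds have made 34% of their change in bond order on average. The blind forecast that the transition state would be central does not hold: the saddle point is early.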